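A: Which bonds form and which break in this copper boryl alkene complex? `[Cu:3]<-1([B:2]2OCCO2)(<-[CH:5](CC/C(C)=N\Nc2scc(-c3cc4c(cccc4)cc3)n2)=[CH2:4]1)<-[P:1](C(C)(C)C)(C)C(C)(C)C>>[Cu:3]([C@H:5](CC/C(=N\Nc1nc(cs1)-c1ccc2c(cccc2)c1)C)[CH2:4][B:2]1OCCO1)<-[P:1](C(C)(C)C)(C(C)(C)C)C`

B: As drawn, C4-B2 forms, and Cu3-B2 and Cu3-C4 break.

A: What sits on the metal?

B: At the start Cu3 holds di-tert-butylmethylphosphine and a boryl group. The alkene C5-C4 also sits side-on on Cu3. C4 is its unsubstituted end, and C5 carries a chain ending in a hydrazone on a naphthyl-thiazole. B2 lies in a five-membered ring with its two oxygens.

A: What kind of step is this?

B: What happens here is the shift of a boryl group from copper to the end carbon of a bound alkene. The direction of addition was set by the drawing and not found by the calculation, and the direction that puts Cu3 on C4 is not covered here. This is a single step of the cycle, from a complex treated as already formed. No other reactive group of the molecule was tested.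

A: And the method?

B: The origin of both energies and geometries is OrbMol v2 (a neural network potential); OrbMol v2 imitates ωB97M-V/def2-TZVPD, and a small network taught at this level on similar steps corrected energies and geometries alike. The complex was computed as a singlet at all three points.

A: What about the forecast?

B: The forecaster was given the drawing, the kind of step, the method and a note on the starting form, and no number. The forecaster judged the boryl group a strong donor and a good migrating group, with the empty p orbital of boron able to accept electron density from the alkene. It reasoned that the oxygens tempered this acidity, while the small ring still let B2 reach C4 easily. It expected attack at the unsubstituted end at little steric cost, leaving Cu3 on the substituted carbon, with the distant hydrazone and aryl-thiazole portion mainly a spectator. It reasoned that the good donor phosphine favoured a low-coordinate, nearly linear product, and it pictured an early-to-middling four-centre saddle point with the alkene lengthened and turned into the plane. It judged the barrier slightly raised by forming the copper bond at a substituted carbon. It expected a clearly downhill step, as a weak side-on hold, a copper-boron bond and a pi bond gave way to strong boron-carbon and copper-carbon sigma bonds. It reasoned that Cu3-B2 stretched only a little, as boron stayed partly bound while bridging to C4.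

A: What did the calculation find?

B: Barriers are counted from the starting form, in gas-phase electronic energy. The step passes over a 13.7 kcal/mol barrier. The barrier comes from a single starting conformer.

A: How did the forecast do on that?

B: On the barrier the forecaster named 10.5 kcal/mol, which is 3.2 kcal/mol too low.

A: And the overall energy?

B: The end lies 23.5 kcal/mol below the start, which leaves 37.2 kcal/mol for the reverse step. On end minus start the forecaster gave -22.0 kcal/mol, which is 1.5 kcal/mol too high.

A: And the lengths?

B: C4-B2 is 1.56 Å at the end. No length is given for C4-B2 at the transition state, where the method is less sure. C5-C4 stands at 1.48 Å at the saddle point, against 1.38 Å at the start and 1.55 Å at the end. Cu3-C4 is 1.97 Å in the transition state, against 2.07 Å at the start and 2.84 Å at the end. At the transition state Cu3-C5 reads 2.01 Å; it is 2.11 Å at the start and 1.97 Å at the end. At the transition state Cu3-P1 comes to 2.19 Å; it is 2.27 Å at the start and 2.23 Å at the end. Cu3-B2 is 2.03 Å at the start and 2.05 Å in the transition state. The forecast of 2.15 Å for Cu3-B2 at the saddle point came out 0.10 Å too long.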